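Two bonds have to be made in `C[N-:1][N+:2]#[C:7]C(F)(F)F.C[C@@H](C(F)F)[CH:5]=[O:6]>>C[C@@H](C(F)F)[C@H:5]1[N:1](C)[N:2]=[C:7](C(F)(F)F)[O:6]1`: C7-O6 joins the carbon that bears the trifluoromethyl group to the carbonyl oxygen, and N1-C5 joins the negatively charged nitrogen, which bears the methyl group, to the carbonyl carbon. No bond has to break outright, but two are drawn differently on the two sides: O6-C5, the carbonyl double bond, drops to a single bond, and C7-N2, drawn triple on the left, stands double on the right. N2 carries the positive formal charge on the left. In the product both formal charges are gone, and C5, N1, N2, C7 and O6 make up a five-membered ring. C5 keeps its hydrogen and the side chain with the difluoromethyl group, and it is now a stereocentre as well. The step drawn here, read from left to right, is a 1,3-dipolar cycloaddition of a nitrile imine to a carbonyl group.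

The saddle point and the minima on both sides were optimised at B3LYP-D3(BJ)/def2-SVP, and every other level named here is a single point on those geometries. At the saddle point the reacting atoms form a ring of five atoms. How high does that saddle point lie? What does the choice of starting point do to the number? And what number does each level give when the geometries stay as they are?

The level is B3LYP-D3(BJ)/def2-SVP in the gas phase, the energies are given in electronic energy and a barrier is counted from the separated molecules, unless something else is named. The optimised structures give the step a 1.0 kcal/mol barrier at B3LYP-D3(BJ)/def2-SVP in the gas phase, in electronic energy, above the separated molecules. The two partners meet in a complex, and starting from that minimum the same saddle point carries an 8.3 kcal/mol barrier at B3LYP-D3(BJ)/def2-SVP in the gas phase, in electronic energy, above the complex of the two partners. Counted from the complex of the two partners the barrier in electronic energy at B3LYP-D3(BJ)/def2-SVP in the gas phase is 7.3 kcal/mol higher than counted from the separated molecules. The depth of the complex is no sharp number here: in a double-zeta basis close partners borrow each other's basis functions, and that lowers both the complex and the transition state by a few kcal/mol against the separated molecules.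

Next come the single points on the same geometries. The first of them brings a 0.3 kcal/mol barrier at B3LYP-D3(BJ)/6-31G(d)//B3LYP-D3(BJ)/def2-SVP in the gas phase, in electronic energy, above the separated molecules. Starting from the complex, the same single points yield a 7.6 kcal/mol barrier at B3LYP-D3(BJ)/6-31G(d)//B3LYP-D3(BJ)/def2-SVP in the gas phase, in electronic energy, above the complex of the two partners. The remaining single point yields an 8.5 kcal/mol barrier at ωB97X-D/def2-TZVP//B3LYP-D3(BJ)/def2-SVP in the gas phase, in electronic energy, above the separated molecules.

Now the reaction energies, which take the step all the way to the five-membered ring. The optimised minima come to a reaction energy of -56.0 kcal/mol at B3LYP-D3(BJ)/def2-SVP in the gas phase, in electronic energy, between the separate, relaxed molecules of the two sides. The first single point brings a reaction energy of -57.0 kcal/mol at B3LYP-D3(BJ)/6-31G(d)//B3LYP-D3(BJ)/def2-SVP in the gas phase, in electronic energy, between the separate, relaxed molecules of the two sides. The remaining one brings a reaction energy of -57.4 kcal/mol at ωB97X-D/def2-TZVP//B3LYP-D3(BJ)/def2-SVP in the gas phase, in electronic energy, between the separate, relaxed molecules of the two sides.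

How far does each single point stand from the barrier at the level of the optimisation? Set against B3LYP-D3(BJ)/def2-SVP, B3LYP-D3(BJ)/6-31G(d)//B3LYP-D3(BJ)/def2-SVP moves the barrier, counted from the separated molecules, by 0.7 kcal/mol: the two values count as about the same; both barriers are in electronic energy in the gas phase. For the remaining level, set against B3LYP-D3(BJ)/def2-SVP, ωB97X-D/def2-TZVP//B3LYP-D3(BJ)/def2-SVP raises the barrier, counted from the separated molecules, by 7.5 kcal/mol; both barriers are in electronic energy in the gas phase.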